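Which bonds have to be made and broken in `Clc1ccccc1[C@H:6]1[CH:2]=[CH:3][CH2:7]1>>Clc1ccccc1/[CH:6]=[CH:2]\[CH:3]=[CH2:7]`, and how high is the barrier of this step?

As drawn, from left to right, this step is an electrocyclic ring opening of a cyclobutene.

C6-C7 has to break, and it is the one bond that breaks in this step. C6-C2 rises to a double bond, C3-C7 rises to a double bond, and C2-C3 drops to a single bond. No pair of atoms that is unbonded in the reactant is joined in the product, so the change lies in the loss of one bond and a new placing of the double bonds.

The reactant is a cyclobutene with one substituent. Its four-membered ring holds carbon atoms alone. C6 and C7 are the saturated carbons of that ring, and C2 and C3 are the carbons of its double bond. C6 is joined to C2 and C7, and C3 is joined to C2 and C7, so C6-C7 lies across the ring from C2-C3. C6 is a stereocentre and bears one hydrogen and the aryl group, a benzene ring with a chlorine atom on the carbon next to the point of attachment. C7 is a methylene carbon with two hydrogens. C2 and C3 each bear one hydrogen. The benzene ring and its chlorine are drawn unchanged on both sides.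

The product is an open-chain diene. C6 is now a doubly bonded carbon and no longer a stereocentre, still bearing its hydrogen and the aryl group, and C7 is a terminal methylene. As drawn, the aryl group and C3 stand cis across C6-C2.

Counted from the reactant at its lowest located minimum: electronic energies, gas phase, geometries from B3LYP-D3(BJ)/def2-SVP throughout.

The barrier of this step: 35.3 kcal/mol at B3LYP-D3(BJ)/def2-SVP; 33.4 kcal/mol at B3LYP-D3(BJ)/def2-TZVP; the move, -1.9 kcal/mol.

The 208 steps of its class computed alike show -2.1 kcal/mol in the median for that change, eight of ten between -2.4 kcal/mol and -1.6 kcal/mol: this step lies inside that span.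

What to allow for on a next step of this class computed alike: 0.5 kcal/mol around the barrier at B3LYP-D3(BJ)/def2-SVP with the class's median added, as in eight of ten or more of these steps.

This step's own sum, 33.2 kcal/mol, misses its barrier at B3LYP-D3(BJ)/def2-TZVP by 0.2 kcal/mol: within the allowance.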